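`COCc1cc[c:1](-[c:7]2[n:3][o:9][c:2](=O)[o:8]2)o1`

A: The furan carries a five-membered dioxazolone ring. Its carbon C7 hangs on furan carbon C1 and also bonds N3 and O8; N3 bonds O9, and O9 and O8 both join C2, which carries a carbonyl oxygen. A methoxymethyl group sits on the far side of the furan. The step as drawn: `COCc1cc[c:1](-[c:7]2[n:3][o:9][c:2](=O)[o:8]2)o1>>COCc1cc[c:1]([N:3]=[C:7]=[O:8])o1.O=[C:2]=[O:9]`

B: What class of step is that?

A: As drawn, from left to right, this step is a loss of carbon dioxide from a dioxazolone to an isocyanate (the Lossen type).

B: Which bonds change?

A: C1-N3 forms, while C1-C7, N3-O9 and C2-O8 break. C2 and O9 leave as carbon dioxide.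

B: What would one expect from those structures?

A: The forecaster reasoned that the furan would donate into the nitrogen as C1 migrated. It argued that carbon dioxide should be a very stable fragment to lose and that the weak nitrogen-oxygen bond should ease cleavage. The forecaster expected a demanding transition state because several bonds would have to reorganize together. It also expected products well below the reactant because a weak nitrogen-oxygen bond would be traded for the cumulated double bonds of the isocyanate and the strong bonds of carbon dioxide.

B: Then the climb itself, in which convention?

A: The setting, unless another is named: electronic energy, ωB97M-V/def2-TZVP//B3LYP-D3(BJ)/def2-SVP, the gas phase, with a barrier measured from the reactant at its lowest located minimum. The calculation places the saddle point at a 43.3 kcal/mol barrier in electronic energy above the reactant at its lowest located minimum at ωB97M-V/def2-TZVP//B3LYP-D3(BJ)/def2-SVP in the gas phase. The blind forecast of 31.0 kcal/mol for the barrier in electronic energy above the reactant at its lowest located minimum at ωB97M-V/def2-TZVP//B3LYP-D3(BJ)/def2-SVP in the gas phase came out 12.3 kcal/mol too low.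

B: That is the bare electronic energy. What does the next kind of energy make of it?

A: Zero-point energy brings a 40.3 kcal/mol barrier in electronic energy with zero-point energy above the reactant at its lowest located minimum at ωB97M-V/def2-TZVP//B3LYP-D3(BJ)/def2-SVP in the gas phase. Enthalpy brings a 41.0 kcal/mol barrier in enthalpy above the reactant at its lowest located minimum at ωB97M-V/def2-TZVP//B3LYP-D3(BJ)/def2-SVP in the gas phase. The harmonic free energy stands at a 39.4 kcal/mol barrier in free energy (harmonic, 1 atm) above the reactant at its lowest located minimum at ωB97M-V/def2-TZVP//B3LYP-D3(BJ)/def2-SVP in the gas phase.

B: And the low modes after Grimme?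

A: Each vibration's entropy is placed between that of a harmonic oscillator and that of a free rotor, the softer vibrations closer to the rotor, with zero-point energy and enthalpy kept harmonic. That treatment yields a 39.7 kcal/mol barrier in free energy (low modes after Grimme, 1 atm) above the reactant at its lowest located minimum at ωB97M-V/def2-TZVP//B3LYP-D3(BJ)/def2-SVP in the gas phase.

B: And the standard state?

A: The harmonic treatment yields a 39.4 kcal/mol barrier in free energy (harmonic, 1 M) above the reactant at its lowest located minimum at ωB97M-V/def2-TZVP//B3LYP-D3(BJ)/def2-SVP in the gas phase. The treatment after Grimme yields a 39.7 kcal/mol barrier in free energy (low modes after Grimme, 1 M) above the reactant at its lowest located minimum at ωB97M-V/def2-TZVP//B3LYP-D3(BJ)/def2-SVP in the gas phase.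

B: How does the count look from the first minimum of the path itself?

A: That start carries a 42.6 kcal/mol barrier in electronic energy above the minimum at the reactant end of the path at ωB97M-V/def2-TZVP//B3LYP-D3(BJ)/def2-SVP in the gas phase.

B: Where does the step lead?

A: The path ends with a -43.1 kcal/mol reaction energy in electronic energy between the minima at the two ends of the path at ωB97M-V/def2-TZVP//B3LYP-D3(BJ)/def2-SVP in the gas phase. The same two ends show a -47.8 kcal/mol reaction energy in electronic energy between the minima at the two ends of the path at B3LYP-D3(BJ)/def2-SVP in the gas phase. The separate molecules show a -40.5 kcal/mol reaction energy in electronic energy between the separate, relaxed molecules of the two sides at ωB97M-V/def2-TZVP//B3LYP-D3(BJ)/def2-SVP in the gas phase. The blind forecast of -48.0 kcal/mol for the reaction energy in electronic energy between the separate, relaxed molecules of the two sides at ωB97M-V/def2-TZVP//B3LYP-D3(BJ)/def2-SVP in the gas phase came out 7.5 kcal/mol too low.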